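What is attached to the reacting atoms of this molecule, and what does it become?

Let us start with the two structures as drawn. In the reactant, `C[S@@:2]([CH2:8][C:1](C(=O)C(F)(F)F)=[CH2:3])=[O:5]`, S2 carries a methyl group, a double bond to O5 and the methylene carbon C8, and S2 is drawn with a defined configuration. C8 is joined to C1, and C1 carries the terminal methylene carbon C3 through a double bond. C1 also bears a trifluoroacetyl group, which is a ketone carbonyl with a trifluoromethyl group on it. The product is `C[S:2][O:5][CH2:3][C:1](C(=O)C(F)(F)F)=[CH2:8]`.

The step drawn here, read from left to right, is a [2,3]-sigmatropic rearrangement of an allylic sulfoxide or selenoxide (the Mislow-Evans type).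

Now compare the two sides atom by atom. The new bond is C3-O5, which joins the oxygen of the sulfoxide to the methylene end of the alkene. The bond that is gone is C8-S2, and the sulfur in the product has two neighbours, the methyl group and O5, with no configuration drawn. S2-O5 drops to a single bond, which makes the product a sulfenate ester. C3-C1 drops to a single bond, and C1-C8 rises to a double bond, with C8 as the new methylene end. At the transition state, S2, O5, C3, C1 and C8 form a ring of five atoms.

The geometries come from B3LYP-D3(BJ)/def2-SVP and stay the same at both levels; the comparison is of electronic energies in the gas phase; reaction energies are differences between the reactant and the product, each at its lowest located minimum. The reaction energy of this step is -8.8 kcal/mol at B3LYP-D3(BJ)/def2-SVP, 0.1 kcal/mol at ωB97M-V/def2-TZVP; that is a shift of +8.9 kcal/mol; the two levels give the reaction energy opposite signs. In this class, with 139 steps counted, the median shift is +8.8 kcal/mol and eight of ten fall between +2.1 kcal/mol and +10.7 kcal/mol; this step is among those counted and lies inside that span. For a further step in this class, the estimate of the reaction energy at ωB97M-V/def2-TZVP is the value at B3LYP-D3(BJ)/def2-SVP plus 8.8 kcal/mol, with a margin of 6.7 kcal/mol (how far that span reaches from its median); the margin tells how well the one level can stand in for the other in this class, not how accurate either is. On this step: -8.8 kcal/mol plus 8.8 kcal/mol gives 0.0 kcal/mol, against 0.1 kcal/mol at ωB97M-V/def2-TZVP; the two values lie 0.1 kcal/mol apart, inside the margin.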